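How does this nitrile sulfide add to the alkyne on the oxazole ring, and how high is the barrier to that addition?

Let us begin with the drawing: `CCC[C:4]#[N+:6][S-:3].c1coc([C:7]#[CH:2])n1>>CCC[c:4]1[n:6][s:3][c:7](-c2ncco2)[cH:2]1`. On the left stands `CCC[C:4]#[N+:6][S-:3]`, and its reacting part is a chain of three atoms: C4, N6 and S3. C4 carries a propyl group. C4 and N6 are joined by a triple bond, N6 and S3 by a single bond, and S3 is the end of the chain, with nothing further attached. N6 bears a formal positive charge and S3 a formal negative charge.

The partner is the alkyne `[CH:2]#[C:7]c1ncco1`. Its C2 is a terminal carbon that carries one hydrogen. Its C7 is bonded to the oxazole ring, at the ring carbon that stands between the ring oxygen and the ring nitrogen. That ring has five atoms.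

Now look at the right-hand side, `CCC[c:4]1[cH:2][c:7](-c2ncco2)[s:3][n:6]1`. The two ends of the chain, C4 and S3, have each found a carbon of the alkyne: C4 is bonded to C2, and S3 is bonded to C7. So two bonds form, C4-C2 and S3-C7, and a new ring of five atoms closes, running C4, N6, S3, C7, C2. The propyl group stays on C4, next to N6. The oxazole ring stays on C7, next to S3. C2 keeps its hydrogen and stands between C4 and C7. The formal charges of the left-hand side are gone from the drawing of the product.

Each number in a solvent rests on single points at the gas-phase geometries, in electronic energy at B3LYP-D3(BJ)/def2-SVP, and is set against the gas phase; the barrier is counted from the complex of the two partners; up to 0.5 kcal/mol counts as about the same. For this step the calculation finds a barrier of 14.2 kcal/mol in the gas phase. In the conductor-like model acetonitrile raises the barrier by 0.1 kcal/mol and toluene raises it by 0.1 kcal/mol: both count as about the same as in the gas phase. In SMD acetonitrile raises the barrier by 0.1 kcal/mol and toluene raises it by 0.5 kcal/mol: both count as about the same as in the gas phase. For each solvent the two continuum models, the conductor-like one and SMD, give barriers within 0.5 kcal/mol of each other. The charges are IAO charges. The labelled atoms are, as drawn, C4, N6 and S3 of the nitrile sulfide and C2 and C7 of the alkyne; at them C4-C2 and S3-C7 form, while C4-N6 and C2-C7, both triple as drawn on the left, change their bond order. The labelled atoms bear about as much charge, whatever its sign, at the transition state as at the reactant end of the path. Of every 100 steps computed alike whose labelled atoms bear about as much charge, signs aside, at the transition state, acetonitrile in the conductor-like model lowers the barrier in 51, leaves it about the same in 33 and raises it in 16: this step is one of the 33 with about the same barrier; in SMD acetonitrile leaves this step's barrier about the same.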